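`C[C@@:5]1([CH:7]=O)[CH:2]=[CH:1][CH:9]=[C:3]1Cl>>C[C:5]1=[C:3](Cl)[CH:9]=[CH:1][C@H:2]1[CH:7]=O`

`C[C@:5]1([CH:7]=O)[CH:2]=[CH:1][CH:9]=[C:3]1C1CC1>>C[C:5]1=[C:3](C2CC2)[CH:9]=[CH:1][C@@H:2]1[CH:7]=O`

Taken from left to right as drawn, each of the two reactions is a [1,5]-sigmatropic shift of an acyl group around a cyclopentadiene ring.

One change separates the two structures: C3 carries a chlorine atom in the chloro member and a cyclopropyl ring in the cyclopropyl member. Left-hand side of both: a five-membered carbon ring with two ring double bonds, C2-C1 and C9-C3. C5 is the saturated ring atom, and it holds a methyl group and a formyl group, whose carbon is C7. Right-hand side of both: C2 is the saturated ring atom, bearing the formyl group and a hydrogen. The new bond is C7-C2, and the bond that is gone is C7-C5. In the ring, C5-C3 rises to a double bond and C1-C9 rises to a double bond, while C2-C1 drops to a single bond and C9-C3 drops to a single bond. The changed group stands on C3 on both sides. C3 is directly bonded to C5, one end of the lost bond, which puts the group next to that atom. From C2, the end of the new bond, C3 lies two bonds off through C5. C3 is itself an end of C5-C3 and C9-C3, two of the ring bonds that change.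

The level B3LYP-D3(BJ)/def2-SVP and the gas phase are common to the four reaction energies; neither kind of energy has structures of its own: structures and harmonic frequencies are those of B3LYP-D3(BJ)/def2-SVP; a reaction energy is, for both members, the difference between the reactant and the product, each at its lowest located minimum, left-hand side subtracted from right-hand side; a difference of 1.0 kcal/mol or less is too close to call; above that, the lower reaction energy is the more negative or less positive one; free energy is meant at 298.15 K, with each molecule as an ideal gas at 1 atm. For the reaction energy in electronic energy the calculation returns -1.4 kcal/mol for the chloro member and -0.5 kcal/mol for the cyclopropyl member: too close to call, the difference being 0.9 kcal/mol. The chloro member has a reaction energy of -2.4 kcal/mol in free energy, the cyclopropyl member one of -1.3 kcal/mol: a difference of 1.1 kcal/mol, and the chloro member lies lower. Subtracting the chloro member's reaction energy from the cyclopropyl member's gives the energy of a formal exchange: the cyclopropyl member's reaction forwards, the chloro member's backwards. The shifts from electronic energy to free energy are -1.0 kcal/mol (the chloro member) and -0.8 kcal/mol (the cyclopropyl member); that takes the difference from +0.9 kcal/mol to +1.1 kcal/mol: a change of 0.2 kcal/mol. In this class, where 126 pairs of 121 reactions are counted, by size, reaction energies shift by 0.8 kcal/mol in the median and differences change by 0.4 kcal/mol; eight in ten differences change by no more than 1.1 kcal/mol; of 60 pairs with a lower member in electronic energy, that member is still the lower in free energy in 49, the other one in none, and the call is too close in 11; the pairs counted for the class include this pair. Given a further pair from this class, the difference in electronic energy is kept as the estimate in free energy, with 1.1 kcal/mol either way covering eight cases out of ten; in 49 of the 60 ranked pairs the lower member stays the same; a difference changes by 0.4 kcal/mol in the median, a reaction energy on its own shifts by 0.8 kcal/mol: at least twice as much; agreement between the two settings is counted; the accuracy of the harmonic treatment is a separate matter. In this pair the difference changes by 0.2 kcal/mol, within the rule's 1.1 kcal/mol; in electronic energy no lower member can be named, while in free energy the chloro member lies lower.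

How often such an estimate holds was counted on some computed cases of the class; for further cases it may hold less often.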